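`C[CH:9]=[N+:3]=[N-:5].COC(OC)[C:1]#[C:2]C`

I need two new bonds: C9-C2 and N5-C1. Here is the step as drawn: `C[CH:9]=[N+:3]=[N-:5].COC(OC)[C:1]#[C:2]C>>COC(OC)[C:1]1=[C:2](C)[C@H:9](C)[N:3]=[N:5]1`. As drawn, from left to right, this step is a 1,3-dipolar cycloaddition of a diazo compound to an alkyne.

I start with the diazo compound. C9 carries a methyl group and one hydrogen, and it is joined to N3. N3 is joined to N5, and N5 is the terminal atom of the chain. N3 bears the formal plus charge. N5 bears the formal minus charge.

Now the alkyne. C1 and C2 share the triple bond. C2 carries a methyl group. C1 carries a carbon that holds two methoxy groups and one hydrogen.

Now the product. It holds a ring of five atoms. I walk round it: C1, C2, C9, N3, N5, and back to C1. Each end of the chain C9, N3, N5 meets one carbon of the triple bond. C9 goes to C2. N5 goes to C1. The drawing fixes that pairing, and I commit to it.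

Next I read off what else differs. C9-N3 drops to a single bond. C1 and C2 stay joined, by a double bond in the ring. C9 is drawn as a stereocentre in the product, and it keeps its hydrogen and its methyl group. The formal charges are gone from the drawing. The methoxy groups are drawn alike on both sides.

The atoms are settled. Two things stay open: where the transition state lies, and how high the barrier is. I fix my terms now: unless the sentence names something else, read every energy as electronic energy at B3LYP-D3(BJ)/def2-SVP in the gas phase and every barrier as measured from the complex of the two partners. By bond order is meant the Wiberg bond order in the IAO basis.

Where does the transition state lie on the path? 32% of the stretch of the path in which the bonds change lies before the transition state. How far have the bond changes come at the transition state? Judged by how far the bond changes have come at the transition state, 26% on average (under 40% early, over 60% late), the transition state is early; the per cent of the stretch says where it lies on the way, which is another measure.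

I look now at the pair C9 and C2 and the pair N5 and C1. 32% into the stretch of the path in which the bonds change, the electronic energy at B3LYP-D3(BJ)/def2-SVP in the gas phase stands at 19.3 kcal/mol above the complex of the two partners; C9-C2 is 2.27 Å long (bond order 0.29), N5-C1 is 2.31 Å long (0.24).

How high is the barrier? The calculation gives a 19.3 kcal/mol barrier in electronic energy above the complex of the two partners at B3LYP-D3(BJ)/def2-SVP in the gas phase. Beside it stands a 20.2 kcal/mol barrier in electronic energy above the complex of the two partners at ωB97M-V/def2-TZVP//B3LYP-D3(BJ)/def2-SVP in the gas phase.

The path runs in one stage.

I go on along the path and take the same atoms again, C9 with C2 and N5 with C1. 75% into the stretch of the path in which the bonds change, the electronic energy at B3LYP-D3(BJ)/def2-SVP in the gas phase stands at 11.0 kcal/mol below the complex of the two partners; C9-C2 is 1.72 Å long (bond order 0.87), N5-C1 is 1.86 Å long (0.76).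

The point at 75% of that stretch is not the path's end: its energy stands 37.0 kcal/mol above the minimum at the product end of the path. The step has a reaction energy that comes to -48.0 kcal/mol in electronic energy between the minima at the two ends of the path at B3LYP-D3(BJ)/def2-SVP in the gas phase.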